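`C[O:7][CH2:3][O:6][CH3:5]`

Both reactants are dimethyl acetals, and the acetal carbon C3 carries the two methoxy oxygens O6 and O7. In `C[O:7][CH2:3][O:6][CH3:5]` the remaining two places on C3 are taken by hydrogen. In `C=C(C)[CH:3]([O:6][CH3:5])[O:7]C` one of those hydrogens is replaced by an isopropenyl group, so the change sits directly on an atom that gives up a bond. The drawn reactions are `C[O:7][CH2:3][O:6][CH3:5]>>[O:6]=[CH2:3].C[O:7][CH3:5]` and `C=C(C)[CH:3]([O:6][CH3:5])[O:7]C>>C=C(C)[CH:3]=[O:6].C[O:7][CH3:5]`. In each, the methyl carbon C5 is bonded to O6 in the reactant and to O7 in the product. C5-O7 forms, C5-O6 breaks and C3-O7 breaks, and C3-O6 rises to a double bond. The products are an aldehyde and dimethyl ether, and the reacting atoms C3, O6, C5 and O7 make a ring of four atoms at the saddle point.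

From the structures alone, the forecaster reasoned that C3 would take on partial positive charge at the saddle point. It reasoned that the double bond of the isopropenyl group would spread that charge out, and that it would also conjugate with the developing carbonyl group. The forecaster expected no penalty from the size of the group. It therefore expected the isopropenyl member to have the lower barrier, and it judged that the gap should be moderate because the charge would be only partial and shared with O6.

A word on conventions before any energy: unless something else is named, an energy here is an electronic energy at B3LYP-D3/TZVP in the gas phase, and a barrier is counted from the reactant as the data set optimised it on its own. The energies are the RGD1 data set's own, at B3LYP-D3/TZVP; the set assigned each saddle point to its reaction with a trained classifier and reports no path followed from any of them at a DFT level; bond orders and charges are ours, at B3LYP-D3(BJ)/def2-SVP on the data set's geometries. On which member sits where: the blind forecast that the isopropenyl member would have the lower barrier holds: the barrier in electronic energy at B3LYP-D3/TZVP in the gas phase (above the reactant as the data set optimised it on its own) for the isopropenyl member, 70.1 kcal/mol, is lower than that for the hydrogen member, 74.5 kcal/mol. The blind forecast of 4.0 kcal/mol for the gap by which the isopropenyl member would lie below the other, both barriers taken in electronic energy at B3LYP-D3/TZVP in the gas phase (above the reactant as the data set optimised it on its own), came out 0.4 kcal/mol too small, which counts as a hit. Put as a single difference, the barrier in electronic energy at B3LYP-D3/TZVP in the gas phase (above the reactant as the data set optimised it on its own) of the isopropenyl member lies 4.4 kcal/mol below that of the hydrogen member.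

Now the two saddle points, bond by bond. The group stands on C3. The bond from C3 to the departing oxygen comes up for inspection here: C3-O7 at the transition state of the hydrogen member, 1.52 Å, and O7-C3 at the transition state of the isopropenyl member, 1.54 Å, are about the same. For the methyl carbon and the oxygen it is bonded to in the reactant, C5-O6 at the transition state of the hydrogen member, 2.13 Å, and that bond at the transition state of the isopropenyl member, 2.12 Å, are about the same. For the new contact of that methyl carbon, C5-O7 at the transition state of the hydrogen member, 2.00 Å, and that bond at the transition state of the isopropenyl member, 1.99 Å, are about the same.

Reading how far a bond has changed needs a definition: the charges are IAO charges and the bond orders are of Wiberg's kind, in the IAO basis, at B3LYP-D3(BJ)/def2-SVP on the data set's geometries. Within the parent acetal, C5-O6 is further along than C3-O7 at the transition state of the hydrogen member, and the transition state of the hydrogen member is central. Within the substituted acetal, C5-O6 is further along than O7-C3 at the transition state of the isopropenyl member, and the transition state of the isopropenyl member is early.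

The charges on the four ring atoms can be set side by side as well. At the acetal carbon, the charge on C3 at the transition state of the hydrogen member, 0.18 e, is more negative than that at the transition state of the isopropenyl member, 0.29 e. For the two oxygens, the charge on O6 at the transition state of the hydrogen member, -0.56 e, and that at the transition state of the isopropenyl member, -0.57 e, are about the same, and the charge on O7 at the transition state of the hydrogen member, -0.31 e, and that at the transition state of the isopropenyl member, -0.32 e, are about the same. At the migrating methyl carbon, the charge on C5 at the transition state of the hydrogen member, -0.18 e, and that at the transition state of the isopropenyl member, -0.18 e, are about the same.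

What remains is the energy of the product side: the reaction energy in electronic energy at B3LYP-D3/TZVP in the gas phase (between the molecules of the two sides, each as the data set optimised it on its own) for the isopropenyl member, 4.9 kcal/mol, is lower than that for the hydrogen member, 15.2 kcal/mol.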